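Before any energy, what do the drawings themselves say? One partner is `O=[N+]([O-])c1ccc(/[CH:7]=[S+:4]/[O-:6])cc1`: C7 carries one hydrogen and a para-nitrophenyl ring, and it is double-bonded to S4, which is joined to O6. S4 bears a formal positive charge and O6 a formal negative one. The other partner is `FC(F)(F)[C:1]#[CH:9]`: C1 carries the trifluoromethyl group, C9 carries a hydrogen, and a triple bond joins them. So the chain offers two ends, C7 with its aryl ring and O6, and the alkyne offers two carbons that differ in what they carry.

What has to be known next is how these ends can meet, and there are two ways. In one, `O=[N+]([O-])c1ccc(/[CH:7]=[S+:4]/[O-:6])cc1.FC(F)(F)[C:1]#[CH:9]>>O=[N+]([O-])c1ccc([C@H:7]2[S:4][O:6][C:1](C(F)(F)F)=[CH:9]2)cc1`, C7-C9 forms and O6-C1 forms. This puts the trifluoromethyl group on the ring carbon next to O6, as in `O=[N+]([O-])c1ccc([C@@H]2C=C(C(F)(F)F)OS2)cc1`. In the other, `O=[N+]([O-])c1ccc(/[CH:7]=[S+:4]/[O-:6])cc1.FC(F)(F)[C:1]#[CH:9]>>O=[N+]([O-])c1ccc([C@@H:7]2[S:4][O:6][CH:9]=[C:1]2C(F)(F)F)cc1`, C7-C1 forms and O6-C9 forms. This puts the trifluoromethyl group on the ring carbon next to C7, as in `O=[N+]([O-])c1ccc([C@@H:7]2[S:4][O:6][CH:9]=[C:1]2C(F)(F)F)cc1`. Either way C7-S4 drops to a single bond, C1-C9 drops to a double bond, and the drawn product ring holds five atoms.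

Which of the two should have the lower barrier, judged from the structures alone? The forecaster reasoned that the filled orbital of the sulfine would meet the empty orbital of the alkyne. It reasoned that the trifluoromethyl group would make that empty orbital largest at C9. It judged that C7 should therefore bond to C9, and that O6 should close onto C1. It argued that the rival orientation would put the new carbon-carbon bond between two substituted carbons, and that this arrangement would be the worse of the two. The forecaster expected that the path bonding O6 to C1 would have the lower barrier, and it guessed a definite gap between the two barriers.

The level is ωB97M-V/def2-TZVP//B3LYP-D3(BJ)/def2-SVP in the gas phase and the energies are given in electronic energy, unless something else is named; a barrier is counted from the separated molecules. On the order of the two barriers, the blind forecast that the substituted carbon at oxygen path would have the lower barrier does not hold: the barrier in electronic energy above the separated molecules at ωB97M-V/def2-TZVP//B3LYP-D3(BJ)/def2-SVP in the gas phase on the substituted carbon at carbon path, 15.0 kcal/mol, is lower than that on the substituted carbon at oxygen path, 17.7 kcal/mol. The blind forecast of 2.5 kcal/mol for the gap by which the substituted carbon at oxygen path would lie below the other, both barriers taken in electronic energy above the separated molecules at ωB97M-V/def2-TZVP//B3LYP-D3(BJ)/def2-SVP in the gas phase, came out 5.2 kcal/mol too large.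

What do the two saddle points look like? To follow each new bond there, two measures are needed, its length and its bond order, and the bond orders are of Wiberg's kind, in the IAO basis, at B3LYP-D3(BJ)/def2-SVP. Take the path that bonds O6 to C1. How long are its two forming bonds? The optimised structure shows 2.24 Å for C7-C9 and 2.10 Å for O6-C1 at the transition state of the substituted carbon at oxygen path. And how far have they come? C7-C9 has covered 32% of the way to its product bond order, and O6-C1 has covered 27% of the way to its product bond order.

Now the rival path, which bonds O6 to C9. Its optimised structure shows 2.33 Å for C7-C1 and 2.03 Å for O6-C9 at the transition state of the substituted carbon at carbon path. The same question applies here. C7-C1 has covered 27% of the way to its product bond order, and O6-C9 has covered 30% of the way to its product bond order. Does either bond stand apart from its partner on this path? O6-C9 and C7-C1 are about equally far along at the transition state of the substituted carbon at carbon path. And where do these structures stand along the whole reaction? The transition state is early in both paths.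

Do the two barriers put one path in front? The substituted carbon at carbon path is favoured over the substituted carbon at oxygen path, of the paths computed, and the barrier in electronic energy above the separated molecules at ωB97M-V/def2-TZVP//B3LYP-D3(BJ)/def2-SVP in the gas phase of the substituted carbon at carbon path lies 2.7 kcal/mol below that of the substituted carbon at oxygen path.

A sceptic also asks about the two five-membered rings at the end of the paths. The reaction energy in electronic energy between the separate, relaxed molecules of the two sides at ωB97M-V/def2-TZVP//B3LYP-D3(BJ)/def2-SVP in the gas phase on the substituted carbon at oxygen path, -56.5 kcal/mol, is higher than that on the substituted carbon at carbon path, -59.9 kcal/mol.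

One question is left: how high are the barriers when the geometry method is used alone? The barrier in electronic energy above the separated molecules at B3LYP-D3(BJ)/def2-SVP in the gas phase on the substituted carbon at oxygen path, 9.1 kcal/mol, is higher than that on the substituted carbon at carbon path, 5.1 kcal/mol.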